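On seeing `C/[C:8](=[CH:6]/[C:9](C1CCC1)=[O:4])[O:2][CH:3]=O>>C[C:8](/[CH:6]=[C:9](/C1CCC1)[O:4][CH:3]=O)=[O:2]`, the forecaster judged that the two ends of the step would be nearly equivalent. The step drawn here, read from left to right, is a 1,5-shift of an acyl group between the two oxygens of an enol ester of a 1,3-dicarbonyl compound.

The structures can be read atom by atom. On the left, the formyl carbon C3 is bound to O2, O2 sits on C8, and C8 carries the methyl group. C6 links C8 to C9, C9 carries the cyclobutyl ring, and O4 is the carbonyl oxygen on C9. On the right, the formyl group stands on O4, and O2 is the carbonyl oxygen on C8. O4-C3 forms and O2-C3 breaks in the same step. C8-O2 rises to a double bond and so does C9-C6, while O4-C9 and C6-C8 each drop to a single bond. The two halves of the backbone differ in one respect only, the methyl group on C8 against the cyclobutyl ring on C9.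

The forecaster pictured O4 attacking C3 as the ester bond to O2 loosened. It reasoned that the cyclobutyl ring would stay out of conjugation with the enone, so the thermodynamic drive should be small. The forecaster concluded that a step so close to thermoneutral would place the transition state in the middle of the path. The forecaster argued that the formyl carbon would have no stabilising substituent to help it. It also reasoned that the enone would have to distort to bring O4 toward C3 while keeping its conjugation. The barrier was expected to carry both of these costs. Both partial bonds were expected to stretch beyond a normal carbon-oxygen single bond. The forecaster assumed that O2-C3 would be the shorter of the two.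

The calculation now takes over, beginning with the energies: energies are given in free energy (low modes after Grimme, 1 M) at ωB97M-V/def2-TZVP//B3LYP-D3(BJ)/def2-SVP in the gas phase, unless something else is named, and a barrier is counted from the minimum at the reactant end of the path. Between the two enol esters stands a reaction energy of -0.1 kcal/mol in free energy (low modes after Grimme, 1 M) between the minima at the two ends of the path at ωB97M-V/def2-TZVP//B3LYP-D3(BJ)/def2-SVP in the gas phase. Ahead of the height itself comes its response to the surroundings. Going from the gas phase to the SMD (solvation model based on density) continuum model of toluene at B3LYP-D3(BJ)/def2-SVP, in electronic energy, moves the barrier, counted from the reactant at its lowest located minimum, by 0.3 kcal/mol, which counts as about the same. Going from the gas phase to the SMD (solvation model based on density) continuum model of acetonitrile at B3LYP-D3(BJ)/def2-SVP, in electronic energy, moves the barrier, counted from the reactant at its lowest located minimum, by 0.2 kcal/mol, which counts as about the same. The height of the climb can then be followed through the methods. Keeping the structures of the saddle point and of the minima on both sides as B3LYP-D3(BJ)/def2-SVP gave them, the barrier in free energy (low modes after Grimme, 1 M) above the minimum at the reactant end of the path in the gas phase is 11.0 kcal/mol at B3LYP-D3(BJ)/def2-SVP, 10.4 kcal/mol at B3LYP-D3(BJ)/6-31G(d), 14.0 kcal/mol at M06-2X/def2-TZVP, 12.7 kcal/mol at ωB97X-D/6-311+G(d,p) and 12.2 kcal/mol at ωB97M-V/def2-TZVP. The blind forecast of 27.0 kcal/mol for the barrier in free energy (low modes after Grimme, 1 M) above the minimum at the reactant end of the path at ωB97M-V/def2-TZVP//B3LYP-D3(BJ)/def2-SVP in the gas phase came out 14.8 kcal/mol too high.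

The geometry of the migrating group comes next. The path opens with O2-C3 measuring 1.37 Å at the reactant end of the path. The optimised saddle structure has O2-C3 measuring 1.68 Å at the transition state. The forecast of 1.93 Å for O2-C3 came out 0.25 Å too long. On the other oxygen, the path closes on O4-C3 measuring 1.37 Å at the product end of the path. The same saddle structure carries O4-C3 measuring 1.67 Å at the transition state. The forecast of 1.97 Å for O4-C3 came out 0.30 Å too long. Set side by side, O4-C3 at the transition state, 1.67 Å, and O2-C3, 1.68 Å, are about the same.

Electron counts give the second view of this structure. By bond order is meant the Wiberg bond order in the IAO basis, by charge the IAO charge, at B3LYP-D3(BJ)/def2-SVP. The formyl carbon enters as C3 with a charge of 0.42 e at the reactant end of the path, and next comes C3 with a charge of 0.42 e at the transition state. The oxygen that receives the group begins as O4 with a charge of -0.43 e at the reactant end of the path, and next comes O4 with a charge of -0.37 e at the transition state. The oxygen that gives it up begins as O2 with a charge of -0.32 e at the reactant end of the path, and next comes O2 with a charge of -0.37 e at the transition state.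

The bonds around C3 show a bond order of 0.54 for O4-C3 and a bond order of 0.54 for O2-C3. Along the carbon chain the calculation has a bond order of 1.36 for C9-C6 and a bond order of 1.36 for C6-C8. The backbone bonds to oxygen have a bond order of 1.38 for C8-O2 and a bond order of 1.37 for O4-C9.

How far has each change come at the saddle point? O4-C3 has covered 52% of the way to its product bond order, and O2-C3 has covered 48% of the way to its product bond order. O4-C3 and O2-C3 are about equally far along at the transition state. The whole set of changing bonds gives a synchronicity of 0.96 at the transition state. Along the path the bonds change in one stage. On average the two forming and breaking bonds stand at 50% of their change in bond order at the transition state. The blind forecast that the transition state would be central holds: the saddle point is central.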